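The starting material `C[C@@H:3]1[S:4][CH:6]=[C:1]1c1cccnc1` is a four-membered ring of three carbons and one sulfur. C3 carries a methyl group and a hydrogen. C1 carries a pyridine ring, and C6 carries a hydrogen. C1 and C6 share the ring's double bond, and S4 links C6 to C3.

As drawn, the step runs `C[C@@H:3]1[S:4][CH:6]=[C:1]1c1cccnc1>>C/[CH:3]=[C:1](\c1cccnc1)[CH:6]=[S:4]`.

As drawn, from left to right, this step is a four-electron ring opening of a 2H-thiete.

What changes in the drawing? S4-C3 breaks. C1-C3 rises to a double bond, S4-C6 rises to a double bond, and C6-C1 drops to a single bond. The methyl group stays on C3 and the pyridine ring stays on C1. The ring is gone, and the sulfur ends as the terminal atom of an open chain.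

How high is the climb to the saddle point? Unless something else is named, an energy here is an electronic energy at ωB97M-V/def2-TZVP on geometries from B3LYP-D3(BJ)/def2-SVP in the gas phase and a barrier is counted from the reactant at its lowest located minimum. On that footing the calculation places the step at a 27.8 kcal/mol barrier above the reactant at its lowest located minimum, in electronic energy at ωB97M-V/def2-TZVP//B3LYP-D3(BJ)/def2-SVP in the gas phase.

Does that number move with the kind of energy? The next kind places the saddle point at a 26.4 kcal/mol barrier above the reactant at its lowest located minimum, in electronic energy with zero-point energy at ωB97M-V/def2-TZVP//B3LYP-D3(BJ)/def2-SVP in the gas phase. Enthalpy comes next, with a 26.4 kcal/mol barrier above the reactant at its lowest located minimum, in enthalpy at ωB97M-V/def2-TZVP//B3LYP-D3(BJ)/def2-SVP in the gas phase. The free energy of activation is the free energy of the saddle point minus that of the reactant, the quantity that enters a rate expression. For this step the calculation has a 26.4 kcal/mol barrier above the reactant at its lowest located minimum, in free energy (harmonic, 1 atm) at ωB97M-V/def2-TZVP//B3LYP-D3(BJ)/def2-SVP in the gas phase. The treatment of low modes gives a 26.3 kcal/mol barrier above the reactant at its lowest located minimum, in free energy (low modes after Grimme, 1 atm) at ωB97M-V/def2-TZVP//B3LYP-D3(BJ)/def2-SVP in the gas phase. The other standard state gives a 26.4 kcal/mol barrier above the reactant at its lowest located minimum, in free energy (harmonic, 1 M) at ωB97M-V/def2-TZVP//B3LYP-D3(BJ)/def2-SVP in the gas phase, and with both changes the step has a 26.3 kcal/mol barrier above the reactant at its lowest located minimum, in free energy (low modes after Grimme, 1 M) at ωB97M-V/def2-TZVP//B3LYP-D3(BJ)/def2-SVP in the gas phase. As for the shift itself, the barrier, counted from the reactant at its lowest located minimum, falls by 1.4 kcal/mol when free energy (harmonic, 1 atm) takes the place of electronic energy at B3LYP-D3(BJ)/def2-SVP in the gas phase. With the low modes treated after Grimme, the barrier, counted from the reactant at its lowest located minimum, falls by 1.5 kcal/mol when free energy (low modes after Grimme, 1 atm) takes the place of electronic energy at B3LYP-D3(BJ)/def2-SVP in the gas phase.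

What happens when the geometries stay and the method of the energy changes? With the saddle point and the minima on both sides kept as optimised at B3LYP-D3(BJ)/def2-SVP, the barrier in electronic energy above the reactant at its lowest located minimum in the gas phase comes to 22.3 kcal/mol at B3LYP-D3(BJ)/def2-SVP, 21.9 kcal/mol at B3LYP/6-31G(d), 27.9 kcal/mol at M06-2X/def2-TZVP, 26.9 kcal/mol at ωB97X-D/6-311+G(d,p) and 27.8 kcal/mol at ωB97M-V/def2-TZVP.

Each of these can be held against the level that made the geometries. To begin with, with B3LYP-D3(BJ)/def2-SVP as the reference, B3LYP/6-31G(d)//B3LYP-D3(BJ)/def2-SVP moves the barrier, counted from the reactant at its lowest located minimum, by no more than 0.4 kcal/mol, in electronic energy in the gas phase: the two values count as about the same. Then, with B3LYP-D3(BJ)/def2-SVP as the reference, M06-2X/def2-TZVP//B3LYP-D3(BJ)/def2-SVP gives a barrier, counted from the reactant at its lowest located minimum, that is 5.6 kcal/mol higher, in electronic energy in the gas phase. Finally, with B3LYP-D3(BJ)/def2-SVP as the reference, ωB97X-D/6-311+G(d,p)//B3LYP-D3(BJ)/def2-SVP gives a barrier, counted from the reactant at its lowest located minimum, that is 4.6 kcal/mol higher, in electronic energy in the gas phase.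

Does a continuum around the molecule shift the climb? For the polar medium, going from the gas phase to the SMD (solvation model based on density) continuum model of acetonitrile at B3LYP-D3(BJ)/def2-SVP, in electronic energy, lowers the barrier, counted from the reactant at its lowest located minimum, by 1.3 kcal/mol. For the other solvent, going from the gas phase to a conductor-like polarizable continuum model of toluene at B3LYP-D3(BJ)/def2-SVP, in electronic energy, moves the barrier, counted from the reactant at its lowest located minimum, by 0.5 kcal/mol: the two values count as about the same. With the second model of that solvent, going from the gas phase to the SMD (solvation model based on density) continuum model of toluene at B3LYP-D3(BJ)/def2-SVP, in electronic energy, moves the barrier, counted from the reactant at its lowest located minimum, by 0.8 kcal/mol: the two values count as about the same.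

Where does the open chain `C/C=C(/C=S)c1cccnc1` lie against the ring?

The path has a reaction energy of -2.4 kcal/mol between the minima at the two ends of the path, in electronic energy at B3LYP-D3(BJ)/def2-SVP in the gas phase.

The step has a reaction energy of 1.6 kcal/mol between the minima at the two ends of the path, in electronic energy at ωB97M-V/def2-TZVP//B3LYP-D3(BJ)/def2-SVP in the gas phase.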